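In the reactant `C/[C:3]([N:5]=[N+:1]=[N-:4])=[N:8]\c1cc(F)cc(F)c1`, C3 carries a methyl group, an azide chain attached through N5, and a double bond to N8. N8 bears a phenyl ring with fluorine atoms at both meta positions, and neither fluorine stands on a reacting atom. The azide chain runs from N5 through N1 to N4, with a formal positive charge on the central atom N1 and a formal negative charge on the terminal atom N4. Counted along the chain, N8 and N4 are the two ends of a row of five atoms: N8, C3, N5, N1 and N4. No second molecule takes part, and reactant and product contain the same atoms. The step is a ring closure in which the new bond N8-N4 forms between the imine nitrogen and the terminal azide nitrogen. No bond breaks. With the ring drawn in localised bonds, N8-C3 and N5-N1 drop to single bonds and C3-N5 rises to a double bond. The product is the tetrazole `C[c:3]1[n:5][n:1][n:4][n:8]1-c1cc(F)cc(F)c1`, whose five-membered ring contains one carbon atom and four nitrogen atoms, in the sequence C3, N5, N1, N4, N8. All three nitrogen atoms of the azide chain end up in this ring, and the formal charges of the reactant are absent from the product as drawn. The methyl group stays on C3, now a ring carbon. The fluorinated phenyl ring stays on N8, now a ring nitrogen bonded to both C3 and N4, and its two fluorine atoms keep their meta positions. N5, N1 and N4 carry no substituent in the product.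

A card of this reaction's class is counted over 31 reactions that we have computed ourselves, each with a path that joins its two ends; each is, as drawn, an azide-tetrazole ring closure; all of them start from an acetimidoyl azide. At ωB97M-V/def2-TZVP//B3LYP-D3(BJ)/def2-SVP in the gas phase, all energies are electronic; a barrier counts from the minimum at the reactant end of the path. Eight of ten barriers of the card lie between 13.7 kcal/mol and 15.7 kcal/mol; the median is 15.1 kcal/mol. Tried on its own members, each left out in turn, the median of the others misses the calculated barrier by 0.8 kcal/mol on the mean; 97% of these estimates lie within two kcal/mol. This reaction's own estimate, made without it, is 15.0 kcal/mol. Calculated, the barrier is 15.7 kcal/mol. Among the card's barriers this one lies at the upper edge of the span that holds eight of ten. The estimate came out 0.7 kcal/mol too low, a miss about as large as the card's mean error of 0.8 kcal/mol. At the saddle point, N8-N4: between 2.13 Å and 2.19 Å in eight of ten of the card's reactions, 2.16 Å by the card's estimate, 2.15 Å in the calculation. By how far its bonds have changed, this is an early transition state.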